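`[F:5][C:4][F:9].CC(C)(C=O)[C:3]#[CH:7]`

Two fluorine atoms, F5 and F9, sit on C4 of the carbene `[F:5][C:4][F:9]`, and C4 carries nothing else. The other molecule is `CC(C)(C=O)[C:3]#[CH:7]`, a terminal alkyne. Its end carbon C7 bears one hydrogen. Its inner carbon C3 bears no hydrogen and is bonded to a carbon that holds two methyl groups and an aldehyde group. The product as drawn is `CC(C)(C=O)[C:3]1=[CH:7][C:4]1([F:5])[F:9]`. The step drawn here, read from left to right, is an addition of a singlet carbene to an alkyne (a cyclopropene forms). The one carbene carbon, C4, becomes bonded to both alkyne carbons. The bond C4-C7 forms, and the bond C4-C3 forms in the same step. C4 has two bonds in the carbene and four in the product. Between C3 and C7 the drawing has a triple bond in the alkyne and a double bond in the product. The new ring has three carbons, C3, C7 and C4, and the two ends of the ring's double bond are unlike as drawn, one with a hydrogen and one with a carbon substituent. No structure was relaxed in a solvent model: each such model acts on the gas-phase geometries as they are; the barriers told here are electronic energies, all at B3LYP-D3(BJ)/def2-SVP; as its zero a barrier has the separated molecules. This step's barrier stands at 6.1 kcal/mol in the gas phase and at 6.6 kcal/mol in a conductor-like polarizable continuum model of acetonitrile: a change of +0.5 kcal/mol. With 112 steps of this class counted, the shift of the barrier has +1.3 kcal/mol as its median and +0.8 kcal/mol to +1.7 kcal/mol as the span of eight in ten; this step belongs to those counted and lies below that span. Turning to a further step of this class, the class's rule gives that step's barrier in the conductor-like model of acetonitrile as the one in the gas phase plus 1.3 kcal/mol, in most cases within 0.5 kcal/mol, the span's greatest distance from the median; the margin takes up the spread of the shift: how near a continuum model comes to a real solvent is another matter. Worked through for this step, 6.1 kcal/mol plus 1.3 kcal/mol equals 7.4 kcal/mol, and the calculation in the conductor-like model of acetonitrile has 6.6 kcal/mol, a distance of 0.8 kcal/mol, outside the margin; with nothing added the gap would be 0.5 kcal/mol: on this step the rule does worse than leaving the barrier as it is.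

How often such an estimate holds was counted on some computed cases of the class; for further cases it may hold less often.

This step's gas-phase barrier is better taken from ωB97M-V/def2-TZVP, which on the same geometries gives 13.3 kcal/mol.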